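Which bonds have to be made, and which double bonds have to give way, in `CC(=O)[N-:2]/[N+:6](C)=[N:1]/C.C[Se][CH:8]=[CH2:5]>>C[Se][C@@H:8]1[N:2](C(C)=O)[N:6](C)[N:1](C)[CH2:5]1`? The new bonds are N1-C5 and N2-C8, while N1-N6 drops to a single bond and C5-C8 drops to a single bond. As drawn, from left to right, this step is a 1,3-dipolar cycloaddition of an azimine to an alkene.

What does the azimine bring to the step? You can read it off the left-hand side as a chain of three nitrogens, N2, N6 and N1. N2 stands at one end, carries the formal negative charge and bears the acetyl group. N6 stands in the middle, carries the formal positive charge and bears a methyl group. N1 stands at the other end, bears a methyl group of its own and is joined to N6 by the double bond. The two formal charges cancel, and you are looking at a neutral molecule.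

And the alkene? Its double bond joins C8 and C5. C8 bears one hydrogen and a selenium atom, and that selenium carries a methyl group. C5 is a methylene end with two hydrogens.

Which end meets which, then? The methyl-bearing N1 takes the methylene carbon C5, and the acetyl-bearing N2 takes the selenium-bearing carbon C8. What is new in the product is a five-membered ring of three nitrogens and two carbons, with no formal charge left on any atom. C8 is now a stereocentre, bearing N2, C5, the selenium atom and its hydrogen. The transition state of this step has the exo shape.

Electronic energies in the gas phase, barriers from the separated molecules; both levels on geometries from B3LYP-D3(BJ)/def2-SVP. The barrier of this step: 5.7 kcal/mol at B3LYP-D3(BJ)/def2-SVP; 13.6 kcal/mol at ωB97M-V/def2-TZVP; the move, +7.9 kcal/mol. The class's own record, 154 steps computed alike: a median move of +7.6 kcal/mol, eight of ten from +5.4 kcal/mol to +9.5 kcal/mol: this step lies inside that span. Add the class's median to a barrier at B3LYP-D3(BJ)/def2-SVP: in eight of ten or more of these steps the sum lay within 2.2 kcal/mol of the barrier at ωB97M-V/def2-TZVP; on a next step of the class allow for as much. This step's own sum, 13.3 kcal/mol, misses its barrier at ωB97M-V/def2-TZVP by 0.3 kcal/mol: within the allowance.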